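Here is the step on the board: `C/[N+:1]([O-:3])=[CH:9]/C#N.FC(F)(F)[N:8]=[CH2:7]>>C[N:1]1[O:3][CH2:7][N:8](C(F)(F)F)[C@H:9]1C#N`. We have two bonds to make, C9-N8 and O3-C7. In the same step C9-N1 drops to a single bond and N8-C7 drops to a single bond. No atom leaves: everything on the left is present on the right. N1 carries a formal plus charge and O3 a formal minus charge on the left, and both are neutral in the drawn product. The atoms N1, O3, C7, N8 and C9 end up in one ring of five atoms, with the methyl group on N1, the trifluoromethyl group on N8 and the cyano group on C9.

The step drawn here, read from left to right, is a 1,3-dipolar cycloaddition of a nitrone to an imine.

The saddle point we are studying is the endo one, and its reacting atoms form a ring of five atoms. So let us ask what we mean when we say "the barrier". How high is that saddle point? How far does the number move when the vibrations come in, and how far when we pass to free energy? What do the low modes and the standard state do to it?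

We fix our convention now: unless something else is named, barriers are counted from the separated molecules and given in electronic energy, in the gas phase, at ωB97M-V/def2-TZVP//B3LYP-D3(BJ)/def2-SVP. On that footing the calculation finds a barrier of 7.9 kcal/mol in electronic energy above the separated molecules at ωB97M-V/def2-TZVP//B3LYP-D3(BJ)/def2-SVP in the gas phase.

Now the vibrations. Zero-point energy is the vibrational energy that a molecule keeps even in its lowest vibrational state. The next column on the board holds a barrier of 9.4 kcal/mol in electronic energy with zero-point energy above the separated molecules at ωB97M-V/def2-TZVP//B3LYP-D3(BJ)/def2-SVP in the gas phase. Beside it we note that going from electronic energy to electronic energy with zero-point energy at B3LYP-D3(BJ)/def2-SVP in the gas phase raises the barrier, counted from the separated molecules, by 1.5 kcal/mol.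

The column after that holds a barrier of 8.7 kcal/mol in enthalpy above the separated molecules at ωB97M-V/def2-TZVP//B3LYP-D3(BJ)/def2-SVP in the gas phase. For the same comparison, going from electronic energy to enthalpy at B3LYP-D3(BJ)/def2-SVP in the gas phase moves the barrier, counted from the separated molecules, by 0.8 kcal/mol: the two values count as about the same.

Then we come to a barrier of 22.5 kcal/mol in free energy (harmonic, 1 atm) above the separated molecules at ωB97M-V/def2-TZVP//B3LYP-D3(BJ)/def2-SVP in the gas phase. We write next to it that going from electronic energy to free energy (harmonic, 1 atm) at B3LYP-D3(BJ)/def2-SVP in the gas phase raises the barrier, counted from the separated molecules, by 14.6 kcal/mol.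

The low modes get their own treatment in the next column, which holds a barrier of 23.1 kcal/mol in free energy (low modes after Grimme, 1 atm) above the separated molecules at ωB97M-V/def2-TZVP//B3LYP-D3(BJ)/def2-SVP in the gas phase. Moving the standard state gives two further columns: one holds a barrier of 20.6 kcal/mol in free energy (harmonic, 1 M) above the separated molecules at ωB97M-V/def2-TZVP//B3LYP-D3(BJ)/def2-SVP in the gas phase, and the other holds a barrier of 21.2 kcal/mol in free energy (low modes after Grimme, 1 M) above the separated molecules at ωB97M-V/def2-TZVP//B3LYP-D3(BJ)/def2-SVP in the gas phase.

Where does the step lead? The path shows a -10.3 kcal/mol reaction energy in electronic energy between the minima at the two ends of the path at B3LYP-D3(BJ)/def2-SVP in the gas phase. The step also shows a -17.1 kcal/mol reaction energy in electronic energy between the minima at the two ends of the path at ωB97M-V/def2-TZVP//B3LYP-D3(BJ)/def2-SVP in the gas phase.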